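`C[C:10]([CH3:3])=[C:2](C)[N-:9][N+:5]#[C:7]c1ccoc1`

Two methyl groups sit on C10, one of them being C3 with its hydrogen H3; a third methyl group sits on C2, N9 stands next to C2, and a furan ring, bonded through a ring carbon that has no bond to the ring oxygen, sits on C7 in the reaction as drawn, `C[C:10]([CH3:3])=[C:2](C)[N-:9][N+:5]#[C:7]c1ccoc1>>C[C:10](=[CH2:3])/[C:2](C)=[N:9]\[N:5]=[CH:7]\c1ccoc1`. As drawn, from left to right, this step is a [1,6] shift of hydrogen from a methyl group, cis to the dipole on the far carbon of the vinyl group, to the nitrile carbon of an N-vinyl nitrile imine, giving an azine. This shift is one of two rival steps of this nitrile imine, and this calculation does not show it to beat the other, ring closure to a 4H-pyrazole.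

The reactant, `C[C:10]([CH3:3])=[C:2](C)[N-:9][N+:5]#[C:7]c1ccoc1`, is an open chain in which C3 is joined to C10, C10 to C2 by a double bond, C2 to N9, N9 to N5, and N5 to C7 by a triple bond. It carries a formal negative charge on N9 and a formal positive charge on N5. The product, `[CH2:3]=[C:10](C)/[C:2](C)=[N:9]\[N:5]=[CH:7]\c1ccoc1`, is the azine and carries no formal charges. H3-C7 is the new bond on the product side, and H3-C3 is gone. C3-C10 rises to a double bond, which leaves C3 as a methylene end bearing two hydrogens. C2-N9 rises to a double bond, and C10-C2 drops to a single bond. N5-C7 stands as a double bond on the product side, and C7 bears the former H3 and the furan ring.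

Each reaction energy is taken between the reactant and the product, each at its lowest located minimum; the two levels differ in how the energy is computed, not in the structures: the geometries are those of B3LYP-D3(BJ)/def2-SVP; all energies are electronic energies in the gas phase. This step's reaction energy is -20.1 kcal/mol at B3LYP-D3(BJ)/def2-SVP and -27.5 kcal/mol at ωB97M-V/def2-TZVP: a shift of -7.4 kcal/mol. In this class, with 99 steps counted, the shift has its median at -7.2 kcal/mol; -8.6 kcal/mol to -5.9 kcal/mol holds eight of ten; this step is among those counted and lies inside that span. For a further step of this class, take 7.2 kcal/mol off its reaction energy at B3LYP-D3(BJ)/def2-SVP to estimate the one at ωB97M-V/def2-TZVP, with a margin of 1.4 kcal/mol, that span's farthest reach from its median; the margin tells how well the one level can stand in for the other in this class, not how accurate either is. For this step the rule yields -20.1 kcal/mol less 7.2 kcal/mol, that is -27.3 kcal/mol; the calculation at ωB97M-V/def2-TZVP has -27.5 kcal/mol; the difference, 0.2 kcal/mol, is inside the margin; the rule aside, 7.4 kcal/mol separates the value at B3LYP-D3(BJ)/def2-SVP from the value at ωB97M-V/def2-TZVP.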